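`CC(C)[C:1]1=[C:8](Cl)[C:9](=[O:3])[C:2](=[O:5])[O:10]1>>CC(C)[C:1]([C:8](Cl)=[C:9]=[O:3])=[O:10].[C-:2]#[O+:5]`

`Fc1cccc([C:1]2=[C:8](Cl)[C:9](=[O:3])[C:2](=[O:5])[O:10]2)c1>>[O+:5]#[C-:2].Fc1cccc([C:1](=[O:10])[C:8](Cl)=[C:9]=[O:3])c1`

One class holds both reactions shown: taken from left to right as drawn, either one is a loss of carbon monoxide from a furan-2,3-dione to an alpha-oxoketene.

The isopropyl member and the 3-fluorophenyl member both have one molecule on the left-hand side and two on the right-hand side, and the same labelled atoms change their bonds in each. The left-hand molecule is a five-membered ring with one ring oxygen. Around that ring, O10 is bonded to C1, C1 to C8 by a double bond, C8 to C9, C9 to C2, and C2 back to O10; C8 carries a chlorine, and C9 and C2 are carbonyl carbons, with O3 on C9 and O5 on C2. On the right-hand side stand carbon monoxide, made up of C2 and O5, and an open-chain alpha-oxoketene, in which C1 is a ketone carbon bearing O10 and C8 joins it to the ketene carbon C9.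

Two bonds are gone: O10-C2 and C2-C9 break. No pair of atoms is joined on the right-hand side that is unjoined on the left. O10-C1 rises to a double bond, C9-C8 rises to a double bond, and C8-C1 drops to a single bond. C2-O5 is a double bond on the left-hand side and a triple bond on the right-hand side.

The one group that is changed stands on C1: an isopropyl group in the isopropyl member, a 3-fluorophenyl group in the 3-fluorophenyl member. On the left-hand side it is a substituent of the ring carbon C1, and on the right-hand side of the ketone carbon C1. On both sides it sits directly on an atom whose bonds change. The fluorine of the 3-fluorophenyl group stands further off, at the meta position of the phenyl ring relative to C1.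

The four reaction energies are electronic energies, computed at B3LYP-D3(BJ)/def2-SVP; one definition serves both members: right-hand side less left-hand side, taken between the separate, relaxed molecules of the two sides; lower means further towards the negative; at 1.0 kcal/mol or less apart, two reaction energies are too close to call; the structures of reactants and products were optimised once, in the gas phase, and both media use them.

For the reaction energy in the gas phase the calculation returns 25.3 kcal/mol for the isopropyl member and 28.8 kcal/mol for the 3-fluorophenyl member; the difference comes to 3.5 kcal/mol, and the lower value belongs to the isopropyl member.

The isopropyl member has a reaction energy of 26.6 kcal/mol in a conductor-like polarizable continuum model of toluene, the 3-fluorophenyl member one of 29.8 kcal/mol: a difference of 3.2 kcal/mol, and the isopropyl member lies lower.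

The 3-fluorophenyl member's reaction energy less the isopropyl member's equals the energy of an exchange on paper, in which the 3-fluorophenyl member's reaction runs forwards and the isopropyl member's backwards.

The isopropyl member's reaction energy shifts by +1.3 kcal/mol between the gas phase and the conductor-like model of toluene; the 3-fluorophenyl member's shifts by +1.0 kcal/mol; the difference reads +3.5 kcal/mol in the gas phase and +3.2 kcal/mol in the conductor-like model of toluene and so changes by 0.3 kcal/mol.

The count for this class covers 341 pairs built from 235 reactions: the median shift of a reaction energy is 0.9 kcal/mol in size, the median change of a difference 0.2 kcal/mol; eight in ten differences change by 0.5 kcal/mol or less; a lower member is named in the gas phase in 196 pairs; in the conductor-like model of toluene that member stays lower in 190, gives way in none, and the call is too close in 6; this pair was itself counted.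

For one more pair from the class, the difference in the gas phase is kept as the estimate in the conductor-like model of toluene, with 0.5 kcal/mol either way covering eight cases out of ten; the lower member stays the lower in 190 of 196 pairs that can be ranked; single reaction energies are shifted at least twice as much, 0.9 kcal/mol against 0.2 kcal/mol in the median; what is measured is the change of medium, not the error of the continuum model.

Carried over unchanged, this pair's difference would be off by 0.3 kcal/mol, within the 0.5 kcal/mol allowed; and the isopropyl member keeps the lower reaction energy from the gas phase to the conductor-like model of toluene.

How often such an estimate holds was counted on some computed cases of the class; for further cases it may hold less often.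

With the geometries unchanged, a better level, ωB97M-V/def2-TZVP, gives gas-phase reaction energies of +19.0 kcal/mol for the isopropyl member and +20.3 kcal/mol for the 3-fluorophenyl member. In toluene, by the same solvent shifts as above, they become +20.3 kcal/mol for the isopropyl member and +21.3 kcal/mol for the 3-fluorophenyl member, so there the two reaction energies are too close to rank.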